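The forecaster saw the structures, the bonds that change, the level and the medium, and it saw no number of the calculation. The drawing gave it no energy and no distance. What it had to reason from is the step as drawn, `Cl[C:4]1=[C:7](Cl)[C:5](=[O:3])[C:6](=[O:10])[O:8]1>>[O+:10]#[C-:6].Cl[C:4](=[O:8])[C:7](Cl)=[C:5]=[O:3]`. The step drawn here, read from left to right, is a loss of carbon monoxide from a furan-2,3-dione to an alpha-oxoketene.

The reactant is a five-membered ring of O8, C6, C5, C7 and C4. C6 bears O10 as a carbonyl oxygen and is bonded to the ring oxygen O8 and to C5. C5 bears O3 as a second carbonyl oxygen. C4 and C7 each carry a chlorine and are joined by a double bond, and C4 is also bonded to O8. On the product side C6 and O10 stand apart as carbon monoxide, so O8-C6 and C6-C5 both break and C6-O10 rises to a triple bond. In the open chain that remains, O8-C4 rises to a double bond, C7-C4 drops to a single bond, and C5-C7 rises to a double bond. C5 with O3 is the ketene end of that chain, and C4 with O8 and its chlorine is the other end.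

From these structures the forecaster reasoned that the two ring bonds of C6 should not break to the same degree. The forecaster judged C6-C5 to be the weakest link, a bond between two electron-deficient centres. The forecaster expected that stretching C6-C5 would let C5 relax toward the linear ketene geometry. C6-C5 was expected to be well past its equilibrium length at the transition state. O8-C6 was expected to lag and to be stretched to a lesser degree, with O8 still partly holding C6. The forecaster reasoned that the gain in entropy should bring the free-energy barrier below the enthalpic one. The forecaster inferred that one bond would be far advanced and the other only partly broken. The forecaster reasoned that the ring would have largely lost its identity and that carbon monoxide would not yet be free. The forecaster concluded that the transition state would be central.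

The calculation locates a saddle point with a single imaginary frequency of 266i cm-1, and the path has a single stage. Around the ring oxygen the computed structures have O8-C6 at 1.41 Å at the reactant end of the path and O8-C6 at 2.20 Å at the transition state. The forecast of 1.70 Å for O8-C6 was 0.50 Å too short. On the other side of the departing carbon the optimised structures have C6-C5 at 1.56 Å at the reactant end of the path and C6-C5 at 1.99 Å at the transition state. The forecast of 2.10 Å for C6-C5 was 0.11 Å too long, which counts as a hit.

The next question concerns the bonding itself, and by bond order is meant the Wiberg bond order in the IAO basis, by charge the IAO charge, at B3LYP-D3(BJ)/def2-SVP. The bond order of C6-C5 at the transition state, 0.41, is larger than that of O8-C6, 0.16. In terms of progress, O8-C6 has made 84% of its change in bond order at the transition state, and C6-C5 has made 53% of its change in bond order. The blind forecast that O8-C6 would lag behind C6-C5 does not hold. The two breaking bonds have made 68% of their change in bond order on average. The blind forecast that the transition state would be central does not hold: the transition state is late.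

Turning to the motion at the saddle point, of the stretching of the two breaking bonds in the imaginary mode, C6-C5 makes up 80%. The remaining chain carries an O8-C4 bond order of 1.67 at the transition state, a C5-C7 bond order of 1.39 and a C7-C4 bond order of 1.17. At the departing carbon the calculation pairs C6 with a charge of 0.47 e at the reactant end of the path with C6 with a charge of 0.32 e at the transition state. At the ring oxygen the pairing is O8 with a charge of -0.30 e at the reactant end of the path and O8 with a charge of -0.38 e at the transition state.

The remaining questions concern energy, and here barriers are counted from the minimum at the reactant end of the path; unless something else is named they are given in free energy (low modes after Grimme, 1 atm), in the gas phase, at ωB97M-V/def2-TZVP//B3LYP-D3(BJ)/def2-SVP. The balance of the step comes to a 0.5 kcal/mol reaction energy in free energy (low modes after Grimme, 1 atm) between the minima at the two ends of the path at ωB97M-V/def2-TZVP//B3LYP-D3(BJ)/def2-SVP in the gas phase. For the climb to the saddle point, the computed value is a barrier of 19.0 kcal/mol in free energy (low modes after Grimme, 1 atm) above the minimum at the reactant end of the path at ωB97M-V/def2-TZVP//B3LYP-D3(BJ)/def2-SVP in the gas phase. The blind forecast of 30.0 kcal/mol for the barrier in free energy (low modes after Grimme, 1 atm) above the minimum at the reactant end of the path at ωB97M-V/def2-TZVP//B3LYP-D3(BJ)/def2-SVP in the gas phase was 11.0 kcal/mol too high.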